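`COC[C@@]1(C(=O)OC)C[C@@H:4]2[CH:3]=[CH:5][C@H:8]1[N:9]=[N:2]2`

C4-N2 and N9-C8 are the two bonds to track in this one: `COC[C@@]1(C(=O)OC)C[C@@H:4]2[CH:3]=[CH:5][C@H:8]1[N:9]=[N:2]2>>COC[C@@]1(C(=O)OC)C[CH:4]=[CH:3][CH:5]=[CH:8]1.[N:2]#[N:9]`. One molecule goes in and two come out. The reactant has three links running between C4 and C8. The first goes through the two nitrogens: N2 sits on C4, N9 sits on C8, and N2 and N9 are joined by a double bond. The second goes through two alkene carbons: C3 sits on C4, C5 sits on C8, and C3 and C5 are joined by a double bond. The third goes through two saturated carbons: a methylene on C4, then a quaternary carbon on C8. That quaternary carbon bears a methoxymethyl group and a methyl ester group, and C4 and C8 each carry one hydrogen. C4-N2 and N9-C8 both break, and no bond forms between atoms that were apart. N2-N9 rises to a triple bond and leaves as dinitrogen. C4-C3 and C8-C5 each rise to a double bond, while C5-C3 drops to a single bond. The product is a ring of six carbons holding a new diene, and C4 and C8 now bear no nitrogen.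

Of this reaction's class 49 reactions are computed by us and summarised on a card (the numbers of one class's reactions, counted together); each is, as drawn, a retro-Diels-Alder loss of dinitrogen from the bridged adduct of an azine and an alkene or allene; these reactions all start from the adduct of 3-methyl-1,2,4,5-tetrazine, pyridazine or a 1,2,4-triazine, and a monosubstituted alkene, an (E)-1,2-disubstituted alkene, a 1,1-disubstituted or trisubstituted alkene, or a cyclopropene; their size: 14 to 17 non-hydrogen atoms in all. Electronic energies throughout, at ωB97M-V/def2-TZVP//B3LYP-D3(BJ)/def2-SVP in the gas phase; barriers are measured from the minimum at the reactant end of the path. The card's median barrier is 11.2 kcal/mol, and eight of ten of its barriers lie between 9.3 kcal/mol and 12.3 kcal/mol. With each member left out in turn, the median of the others misses its barrier by 1.3 kcal/mol on the mean and comes within two kcal/mol for 88% of them. The card's estimate for this reaction, made without it, comes to 11.2 kcal/mol. This reaction's own calculation finds a barrier of 10.5 kcal/mol. That lies inside the span of the card's middle eight tenths. At 0.7 kcal/mol too high, the estimate's miss is smaller than the card's mean error of 1.3 kcal/mol. The card tells the two breaking bonds by their length: in each of its reactions the shorter one and the longer one; at the saddle point, the shorter breaking bond (C4-N2 here) spans 1.77 Å to 1.82 Å over the card's middle eight tenths, is estimated at 1.80 Å and calculated at 1.81 Å; the longer breaking bond (N9-C8 here) spans 1.81 Å to 1.86 Å over the card's middle eight tenths, is estimated at 1.83 Å and calculated at 1.83 Å.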